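`C[N:2]1C[CH:5]([OH:6])[CH2:3]1`

I start with the drawing. The reactant is a four-membered ring with one nitrogen. A methyl group sits on N2. A hydroxyl group sits on C5. C3 is a ring methylene next to C5, and it is bonded to N2. The step as drawn is `C[N:2]1C[CH:5]([OH:6])[CH2:3]1>>C[N:2]1C[C@H:5]1[CH2:3][OH:6]`. The product has a three-membered ring with one nitrogen, and a hydroxymethyl group hangs on that ring. Two bonds form: N2-C5 and C3-O6. Two bonds break: C5-O6 and N2-C3. So the nitrogen trades C3 for C5, and the oxygen trades C5 for C3. The reacting atoms N2, C5, O6 and C3 form a ring of four atoms at the transition state.

The forecaster reasoned that four bonds changing at one saddle point would be costly. The forecaster assumed that no charge separation would help a neutral rearrangement. It thought a hydroxyl would be a poor leaving group. It reasoned that the barrier would stand well above ordinary substitution barriers. The forecaster pictured the lone pair on N2 as the driving event. It reasoned that N2 would be the only good nucleophile present, and that C5 would be the only electrophilic carbon in reach. N2 should swing toward C5 first, with the new N2-C5 bond running ahead of the stretching C5-O6 bond. O6 would then be pushed off C5 and swing toward C3. Only then should N2 release C3, and O6 should complete its bond to C3. The forecaster concluded that the path would run in two stages through one transition state. It expected the nitrogen attack and oxygen departure to carry the main cost, so the transition state should sit near the centre of the reorganisation.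

Now I walk the path. The charges are IAO charges and the bond orders are of Wiberg's kind, in the IAO basis. What follows is electronic energy at B3LYP-D3(BJ)/def2-SVP in the gas phase wherever nothing else is named, with each barrier counted from the minimum at the reactant end of the path. I look at C5 with its bonds to N2 and O6, and at C3 with its bonds to N2 and O6. 49% into the stretch of the path in which the bonds change, the electronic energy at B3LYP-D3(BJ)/def2-SVP in the gas phase stands at 91.6 kcal/mol above the minimum at the reactant end of the path; N2-C5 is 2.03 Å long (bond order 0.25), C3-O6 is 2.04 Å long (0.33), C5-O6 is 1.82 Å long (0.51), N2-C3 is 2.27 Å long (0.39).

Where does the transition state lie? The transition state lies at 53% of the stretch of the path in which the bonds change. The blind forecast that the transition state would be central holds: judged by how far the bond changes have come at the transition state, 49% on average (under 40% early, over 60% late), the transition state is central; the per cent of the stretch says where it lies on the way, which is another measure.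

I now set N2-C3 beside N2-C5 and C3-O6. N2-C3 is further along than N2-C5 at the transition state, and N2-C3 is further along than C3-O6 at the transition state. The forecast that N2 would release C3 only after attacking C5 does not hold. I do the same for C5-O6. At the transition state, N2-C5 is less advanced than C5-O6, and at the transition state, C3-O6 is less advanced than C5-O6.

Do the two forming bonds change together or one after the other? Along the path C3-O6 and N2-C5 change together. As for the sequence at C5, the blind forecast that N2-C5 would change before C5-O6 along the path has the numbers leaning against it: they put C5-O6 ahead, though not by enough on every measure for a firm call. The forecast that the path would run in two stages does not hold: the path has a single stage.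

How high is the climb? Computed, it comes out as a 97.4 kcal/mol barrier in electronic energy above the minimum at the reactant end of the path at ωB97M-V/def2-TZVP//B3LYP-D3(BJ)/def2-SVP in the gas phase. The path's own profile carries a 92.2 kcal/mol barrier in electronic energy above the minimum at the reactant end of the path at B3LYP-D3(BJ)/def2-SVP in the gas phase. The blind forecast of 60.0 kcal/mol for the barrier in electronic energy above the minimum at the reactant end of the path at B3LYP-D3(BJ)/def2-SVP in the gas phase was 32.2 kcal/mol too low.

I return to C3-O6 and N2-C5 on the far side of the saddle. 98% into the stretch of the path in which the bonds change, the electronic energy at B3LYP-D3(BJ)/def2-SVP in the gas phase stands at 35.1 kcal/mol above the minimum at the reactant end of the path; N2-C5 is 1.62 Å long (bond order 0.85), C3-O6 is 1.62 Å long (0.88), C5-O6 is 2.17 Å long (0.04), N2-C3 is 2.46 Å long (0.02). The point at 98% of that stretch is not the path's end: its energy stands 30.0 kcal/mol above the minimum at the product end of the path. The calculation gives a reaction energy in electronic energy between the minima at the two ends of the path at B3LYP-D3(BJ)/def2-SVP in the gas phase that comes to 5.1 kcal/mol.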